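The structure `Cl[c:2]1o[cH:3][cH:9][cH:7]1` is a five-membered ring with one oxygen atom. C2 and C3 are the two carbons next to that oxygen: C2 bears the chlorine and C3 bears a hydrogen. In `Fc1cc(F)cc([CH:6]=[O:5])c1` the aldehyde carbon C6 bears a hydrogen and a phenyl ring with two fluorine atoms, and it is doubly bonded to O5. The two partners combine to `Fc1cc(F)cc([C@H:6]2[C@@:2]3(Cl)O[C@H:3]([CH:9]=[CH:7]3)[O:5]2)c1`.

Which bonds change on the way? Two bonds form, C2-C6 and C3-O5. C6-O5 drops to a single bond, C7-C9 rises to a double bond, and C2-C7 and C9-C3 drop to single bonds. As drawn, from left to right, this step is a hetero-Diels-Alder reaction of a diene with a heterodienophile. At the transition state the reacting atoms form a ring of six atoms, and the shape is exo.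

How high is that saddle point, and from which zero is its height taken? Unless something else is named, an energy here is an electronic energy at ωB97M-V/def2-TZVP on geometries from B3LYP-D3(BJ)/def2-SVP in the gas phase and a barrier is counted from the separated molecules. The calculation finds a barrier that comes to 23.8 kcal/mol in electronic energy above the separated molecules at ωB97M-V/def2-TZVP//B3LYP-D3(BJ)/def2-SVP in the gas phase.

The two partners also form a complex, a minimum at the reactant end of the path, and that minimum is a starting point of its own. What does the same saddle point come to from there? Measured from that complex, it carries a barrier that comes to 29.2 kcal/mol in electronic energy above the complex of the two partners at ωB97M-V/def2-TZVP//B3LYP-D3(BJ)/def2-SVP in the gas phase.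

How far apart do the two zeros lie where the geometries were optimised? Counted from the complex of the two partners the barrier in electronic energy at B3LYP-D3(BJ)/def2-SVP in the gas phase is 7.7 kcal/mol higher than counted from the separated molecules. The depth of the complex is no sharp number here: in a double-zeta basis close partners borrow each other's basis functions, and that lowers both the complex and the transition state by a few kcal/mol against the separated molecules.

Now the geometries stay and the level changes. What does each level give? With the saddle point and the minima on both sides kept as optimised at B3LYP-D3(BJ)/def2-SVP, the barrier in electronic energy above the separated molecules in the gas phase comes to 22.8 kcal/mol at B3LYP-D3(BJ)/def2-SVP, 22.1 kcal/mol at B3LYP-D3(BJ)/6-31G(d), 22.5 kcal/mol at M06-2X/6-311+G(d,p), 24.4 kcal/mol at ωB97X-D/def2-SVP and 23.8 kcal/mol at ωB97M-V/def2-TZVP.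

And what is each shift against the level of the geometries? Taken in turn, from B3LYP-D3(BJ)/def2-SVP to B3LYP-D3(BJ)/6-31G(d)//B3LYP-D3(BJ)/def2-SVP the barrier, counted from the separated molecules, moves by 0.7 kcal/mol: the two values count as about the same; both barriers are in electronic energy in the gas phase. Next, from B3LYP-D3(BJ)/def2-SVP to M06-2X/6-311+G(d,p)//B3LYP-D3(BJ)/def2-SVP the barrier, counted from the separated molecules, moves by 0.3 kcal/mol: the two values count as about the same; both barriers are in electronic energy in the gas phase. Last, from B3LYP-D3(BJ)/def2-SVP to ωB97X-D/def2-SVP//B3LYP-D3(BJ)/def2-SVP the barrier, counted from the separated molecules, rises by 1.6 kcal/mol; both barriers are in electronic energy in the gas phase.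

Where does the step lead? The path closes with a reaction energy that comes to 6.3 kcal/mol in electronic energy between the minima at the two ends of the path at ωB97M-V/def2-TZVP//B3LYP-D3(BJ)/def2-SVP in the gas phase. The calculation also holds a reaction energy that comes to 14.1 kcal/mol in electronic energy between the minima at the two ends of the path at B3LYP-D3(BJ)/def2-SVP in the gas phase.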